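Begin at the reactant end of the path, before any bond has started to change. You have the whole step on the board: `CO[C@@H:1]1[CH:3]=[N:2][CH2:9]1>>CO/[CH:1]=[CH:3]/[N:2]=[CH2:9]`. The step drawn here, read from left to right, is a four-electron ring opening of a 1-azetine.

What is the molecule on the left? Take `CO[C@@H:1]1[CH:3]=[N:2][CH2:9]1` and walk round it. C1 is joined to C3 and to C9, C3 is joined to N2 by a double bond, and N2 is joined to C9, so these atoms close a four-membered ring of three carbons and one nitrogen.

Which atom carries what? C1 carries a hydrogen and a methoxy group, and the ring bonds to C3 and C9 complete its four neighbours, all of them different, which makes C1 a stereocentre as drawn. C3 carries one hydrogen and stands next to the methoxy-bearing carbon. N2 carries no hydrogen. C9 is a ring methylene with two hydrogens, and it stands between N2 and C1.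

Now look at the right-hand side. What do you find in `CO/[CH:1]=[CH:3]/[N:2]=[CH2:9]`? The ring is gone, and an open chain runs through C1, C3, N2 and C9 in that order. The methoxy group still sits on C1, and C9 is now a methylene end. C1 is no longer a stereocentre. The new carbon-carbon double bond is drawn with the methoxy group and N2 on opposite sides.

What has to change between the two structures? One bond breaks, and that is C1-C9. No bond forms between atoms that were apart. The other three changes are changes of order along the chain. C1-C3 rises to a double bond. N2-C9 rises to a double bond. C3-N2 drops to a single bond.

Do any hydrogens move? Count them at each labelled atom on both sides: C1 has one, C3 has one, N2 has none and C9 has two, on the left and on the right alike. The oxygen of the methoxy group stays bonded to C1 throughout, so the breaking bond has that group at one of its ends, while its other end, C9, carries hydrogens and N2.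

That is the step to follow, from the four-membered ring on the left to the open chain on the right.

Counted from the minimum at the reactant end of the path, the energies are electronic, at B3LYP-D3(BJ)/def2-SVP in the gas phase; how far a bond has come is measured by the share made of its change in Wiberg bond order from end to end of the path. The barrier comes to 24.4 kcal/mol, the reaction energy to -11.7 kcal/mol. At the saddle point C1-C9 measures 2.09 Å (bond order 0.55). The breaking bond has come 46% of its way at the saddle point; the 284 steps of its class computed alike show a median of 46%, eight of ten between 44% and 50%: this step lies inside that span. Halved at the median of their reaction energies, -6.2 kcal/mol, these steps show a median of 45% at the saddle points of the more downhill half and of 47% in the other half: in this class the bonds have come less far at the saddle points of the more downhill steps; this step is of the more downhill half. Its class beside two others computed alike, in the order of their median reaction energies; each gives that median and the median of how far the bonds have come at the saddle points: a diimide reduction of an alkyne, 67 steps: -89.5 kcal/mol, 15%; a 1,3-dipolar cycloaddition of an azide to an alkene, 434 steps: -21.0 kcal/mol, 35%; this step's class, 284 steps: -6.2 kcal/mol, 46%.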